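Which protons change places in this step, and how high is the barrier to it? Here is the step as drawn: `CN(C)CC[N@H+:3](Cc1nc(Cc2c[nH]c3ccccc23)no1)[C@:11](Oc1ccccc1)(OC(C)(C)C)[O-:9].[nH:5]1cccc[c:4]1=[O:10]>>c12ccccc1c(Cc1noc(n1)C[N:3]([C@:11](OC(C)(C)C)([OH:9])Oc1ccccc1)CCN(C)C)c[nH]2.c1ccc[n:5][c:4]1[OH:10]`. In kind, the step is a proton relay via 2-pyridone that turns a zwitterionic tetrahedral adduct into the neutral form.

Read the labels with me. In the substrate, N3 carries H3 and the positive charge, and O9 carries the negative charge. Both atoms are bonded to C11, which also bears a phenoxy group and a tert-butoxy group. What else sits on N3? A two-carbon chain with a dimethylamino group at its tip, and a methylene group tied to a ring. In the pyridone, N5 carries H5, and C4 carries O10 as a carbonyl oxygen.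

Now compare the two sides of the arrow. Two bonds form, O9-H5 and H3-O10. Two bonds break, N3-H3 and N5-H5. In the products, O9 is a hydroxyl oxygen on C11, N3 is a neutral amine nitrogen, and O10 is a hydroxyl oxygen on the ring. So each proton leaves a nitrogen and ends up on an oxygen.

Where does each proton stand at the saddle point? Begin with H5, and note its two reference lengths: you have N5-H5 of length 1.04 Å at the start of the path and O9-H5 at 1.00 Å at the path's product end. The proton then stands between N5 and O9, with N5-H5 measuring 1.37 Å at the transition state and O9-H5 at 1.14 Å at the saddle point. And H3? Its reference lengths are N3-H3 at 1.05 Å in the path's first minimum and H3-O10 at 1.00 Å at the product end. Between N3 and O10 you find an N3-H3 distance of 1.13 Å at the saddle point and H3-O10 at 1.42 Å at the transition state.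

Lengths are one measure, and you can check them against a second. Bond orders are of Wiberg's kind, computed with GFN2-xTB. What do the bonds to H5 look like on that measure? This proton has a bond order of 0.34 for N5-H5 at the saddle and a bond order of 0.52 for O9-H5. For H3 the pair is a bond order of 0.64 for N3-H3 and a bond order of 0.24 for H3-O10.

Do the heavy atoms take part as well? Around C11 the computation returns a bond order of 1.13 for C11-O9 and a bond order of 0.80 for N3-C11. The pyridone has a bond order of 1.36 for O10-C4.

So, how high is the barrier? Barriers start from the minimum on the reactant side, in gas-phase electronic energy, unless said otherwise; at the start of the path the molecules lie together as one complex. Both geometries and energies were obtained with the neural network potential OrbMol v2. The climb comes out as a 6.4 kcal/mol barrier. And where does the step finish? The calculation closes it with a reaction energy of -0.8 kcal/mol between the path's two minima, where the products stay together as one complex. One starting conformer lies behind the barrier. The potential approximates ωB97M-V with def2-TZVPD. The energy of the saddle point was lowered by three tenths of a kcal/mol, to match DFT on related steps.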